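`Brc1ccc([C@@H:1]([CH:2]=[CH2:8])[S:5][C:3]#[N:4])cc1>>Brc1ccc(/[CH:1]=[CH:2]/[CH2:8][N:4]=[C:3]=[S:5])cc1`

`C1CCC([C@@H:1]([CH:2]=[CH2:8])[S:5][C:3]#[N:4])C1>>C1CCC(/[CH:1]=[CH:2]/[CH2:8][N:4]=[C:3]=[S:5])C1`

As drawn, from left to right, either reaction is a [3,3]-sigmatropic rearrangement of an allylic cyanate or thiocyanate to an isocyanate or isothiocyanate.

One group differs between the two structures: the group on C1, a 4-bromophenyl ring in the 4-bromophenyl member and a cyclopentyl ring in the cyclopentyl member. Everything else is identical. Each reactant is a thiocyanate on an allylic carbon: C1 carries a hydrogen, the varied group, the sulfur S5 and the vinyl carbon C2, and C2 is double-bonded to the terminal methylene carbon C8. S5 is bonded to C3, and C3 is triple-bonded to N4. In both members, N4-C8 forms and S5-C1 breaks, and the reacting atoms form a ring of six atoms: C1, C2, C8, N4, C3, S5. Bookkeeping for the bonds in between: C1-C2 rises to a double bond, C2-C8 drops to a single bond, C3-S5 rises to a double bond, and N4-C3 goes from triple to double. The varied group sits directly on C1, an atom whose bond to S5 breaks. The products are isothiocyanates: the N4, C3, S5 chain hangs on the methylene carbon C8, and the new C1-C2 double bond is drawn trans, with the varied group on C1.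

For either member a barrier is the height above the reactant at its lowest located minimum; two barriers that lie 1.0 kcal/mol or less apart count as too close to call; the kind of energy and the medium stay the same throughout: electronic energy, in the gas phase; each structure is the one optimised at B3LYP-D3(BJ)/def2-SVP, whatever the level of its energy.

For the 4-bromophenyl member the barrier at B3LYP/def2-SVP is 12.7 kcal/mol, for the cyclopentyl member it is 16.7 kcal/mol: the 4-bromophenyl member has the lower one, by 4.0 kcal/mol.

At B3LYP-D3(BJ)/def2-SVP the barrier is 11.9 kcal/mol for the 4-bromophenyl member and 16.3 kcal/mol for the cyclopentyl member: the two lie 4.4 kcal/mol apart, and the 4-bromophenyl member has the lower barrier.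

Set against B3LYP/def2-SVP, B3LYP-D3(BJ)/def2-SVP moves the 4-bromophenyl member's barrier by -0.8 kcal/mol and the cyclopentyl member's by -0.4 kcal/mol; the gap between the two, counted as the cyclopentyl member's barrier less the 4-bromophenyl member's, changes from +4.0 kcal/mol to +4.4 kcal/mol, by 0.4 kcal/mol.

Across 206 counted pairs of 148 reactions in this class, the sizes of the moves have these medians: 1.5 kcal/mol for a barrier, 0.5 kcal/mol for a gap; for eight of ten gaps the move is 1.2 kcal/mol or less; the order that is called at B3LYP/def2-SVP, in 144 pairs, stands at B3LYP-D3(BJ)/def2-SVP in 132, is turned round in none and is too close to call in 12; this pair is among those counted.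

Where a further pair of the class comes in, the gap at B3LYP-D3(BJ)/def2-SVP is usually found within 1.2 kcal/mol of the gap at B3LYP/def2-SVP; against a gap's 0.5 kcal/mol, a barrier's own median move is 1.5 kcal/mol: twice as much or more; none of these numbers says how accurate either level is.

This pair's own move of the gap, 0.4 kcal/mol, lies within the 1.2 kcal/mol of eight in ten; the pair's order holds: the 4-bromophenyl member has the lower barrier at B3LYP/def2-SVP and at B3LYP-D3(BJ)/def2-SVP.

How often such an estimate holds was counted on some computed cases of the class; for further cases it may hold less often.

The barriers are better taken from ωB97M-V/def2-TZVP, which on the same geometries gives 22.5 kcal/mol for the 4-bromophenyl member and 24.8 kcal/mol for the cyclopentyl member.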